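Study note on this step. Reading the drawing of `Cl[C:2]1=[C:5](c2ccoc2)[O:4][C:3](=[O:1])[C:8]1=[O:10]>>[O+:1]#[C-:3].Cl[C:2]([C:5](c1ccoc1)=[O:4])=[C:8]=[O:10]`, chlorine sits on C2 and a furyl group sits on C5, and both carbons are neighbours of the atoms that lose their ring bonds.

As drawn, from left to right, this step is a loss of carbon monoxide from a furan-2,3-dione to an alpha-oxoketene.

The reactant's five-membered ring runs C2, C5, O4, C3, C8 and back to C2, and its carbon-carbon double bond is C2-C5. O4 is the ring oxygen. O1 is a carbonyl oxygen on C3, and O10 is a carbonyl oxygen on C8, so two carbonyl carbons stand side by side in the ring. Two bonds break, O4-C3 and C3-C8, both at C3. C3 leaves the ring with O1 as its sole partner, and that pair is the carbon monoxide. C3-O1 is double in the reactant and triple in the product as drawn, with a formal positive charge on O1 and a formal negative charge on C3. In the open-chain product, O4-C5 rises to a double bond, which is the ketone carbonyl at C5. C8-C2 rises to a double bond, and the atoms C2, C8 and O10 make up the ketene unit. C2-C5 drops to a single bond.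

Each barrier stands above the reactant at its lowest located minimum; no structure was relaxed in a solvent model: each such model acts on the gas-phase geometries as they are; all barriers rest on electronic energies from B3LYP-D3(BJ)/def2-SVP. From the gas phase to a conductor-like polarizable continuum model of acetonitrile this step's barrier goes from 35.5 kcal/mol to 39.1 kcal/mol; the shift with the change of medium is +3.6 kcal/mol. Across the 368 steps counted in this class, the barrier shifts by a median of +3.1 kcal/mol, in eight of ten steps by +1.8 kcal/mol to +3.7 kcal/mol; this step is one of the counted; it lies within that span. Where a further step of this class comes in, the barrier in the gas phase plus 3.1 kcal/mol serves as the estimate of the one in the conductor-like model of acetonitrile, the margin being 1.3 kcal/mol, the farthest that the span runs from its median; no error of a continuum model is in that margin, only the spread of the shift. For the step at hand, 35.5 kcal/mol plus 3.1 kcal/mol gives 38.6 kcal/mol, and the calculation in the conductor-like model of acetonitrile has 39.1 kcal/mol, so that 0.5 kcal/mol lies between the two, inside the margin; with nothing added the gap would be 3.6 kcal/mol.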